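Question: for the addition of `[CH2:1]=[CH:6]/[CH:7]=[CH:5]/Br` to `[CH2:3]=[CH:4]C(=O)NC`, how does the computed barrier depend on the level of theory at which the energies are evaluated?

At the saddle point the reacting atoms C1, C3, C4, C5, C7 and C6 form a ring of six atoms, with the diene s-cis and the approach exo. The labelled reaction is `Br/[CH:5]=[CH:7]/[CH:6]=[CH2:1].CNC(=O)[CH:4]=[CH2:3]>>CNC(=O)[C@@H:4]1[C@@H:5](Br)[CH:7]=[CH:6][CH2:1][CH2:3]1`. Two bonds form: C1-C3 is a new bond between the methylene end of the diene and the methylene end of the amide's alkene, and C5-C4 is a new bond between the carbon that bears bromine and the carbon that bears the amide group. Within the diene, C1-C6 drops to a single bond and C7-C5 drops to a single bond, while C6-C7 rises to a double bond. In the alkene, C3-C4 drops to a single bond. The product `CNC(=O)[C@H]1CCC=C[C@@H]1Br` is a cyclohexene with bromine and the amide group on neighbouring ring carbons.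

The saddle point and the minima on both sides were optimised at B3LYP-D3(BJ)/def2-SVP in the gas phase; each other level is a single point on those structures. As convention, energies are given in electronic energy at B3LYP-D3(BJ)/def2-SVP in the gas phase, unless something else is named, and a barrier is counted from the separated molecules.

What does each change of level do to the barrier, and how high is the barrier in each case? What happens to the reaction energy?

The shifts come before the barriers. Keeping the name of the method and exchanging the basis set, in electronic energy in the gas phase, the change from B3LYP-D3(BJ)/def2-SVP to B3LYP-D3(BJ)/def2-TZVP//B3LYP-D3(BJ)/def2-SVP raises the barrier, counted from the separated molecules, by 4.2 kcal/mol. Keeping the basis set of the geometry and exchanging the method, in electronic energy in the gas phase, the change from B3LYP-D3(BJ)/def2-SVP to PBE0-D3(BJ)/def2-SVP//B3LYP-D3(BJ)/def2-SVP lowers the barrier, counted from the separated molecules, by 1.7 kcal/mol. With both exchanged, in electronic energy in the gas phase, the change from B3LYP-D3(BJ)/def2-SVP to ωB97X-D/def2-TZVP//B3LYP-D3(BJ)/def2-SVP raises the barrier, counted from the separated molecules, by 8.3 kcal/mol.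

Now the barriers themselves, in the same order of levels. The optimisation's own level yields a barrier of 8.0 kcal/mol in electronic energy above the separated molecules at B3LYP-D3(BJ)/def2-SVP in the gas phase. The first single point yields a barrier of 12.2 kcal/mol in electronic energy above the separated molecules at B3LYP-D3(BJ)/def2-TZVP//B3LYP-D3(BJ)/def2-SVP in the gas phase. The second comes out as a barrier of 6.4 kcal/mol in electronic energy above the separated molecules at PBE0-D3(BJ)/def2-SVP//B3LYP-D3(BJ)/def2-SVP in the gas phase. The third comes out as a barrier of 16.4 kcal/mol in electronic energy above the separated molecules at ωB97X-D/def2-TZVP//B3LYP-D3(BJ)/def2-SVP in the gas phase.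

The reaction energies are taken in that order too. For the ring closure the calculation finds a reaction energy of -49.0 kcal/mol in electronic energy between the separate, relaxed molecules of the two sides at B3LYP-D3(BJ)/def2-SVP in the gas phase. Next stands a reaction energy of -41.9 kcal/mol in electronic energy between the separate, relaxed molecules of the two sides at B3LYP-D3(BJ)/def2-TZVP//B3LYP-D3(BJ)/def2-SVP in the gas phase. Then comes a reaction energy of -58.4 kcal/mol in electronic energy between the separate, relaxed molecules of the two sides at PBE0-D3(BJ)/def2-SVP//B3LYP-D3(BJ)/def2-SVP in the gas phase. The remaining single point has a reaction energy of -48.6 kcal/mol in electronic energy between the separate, relaxed molecules of the two sides at ωB97X-D/def2-TZVP//B3LYP-D3(BJ)/def2-SVP in the gas phase.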